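The forecaster could see the two drawn structures, the bonds that change, and the boat shape asked of the transition state; it could see no energy, no length and no bond order. The reactant `[CH2:9]=[CH:4][CH2:8][O:7][C:1](=[CH2:6])C1CCC1` carries a cyclobutyl ring on C1. C1 is doubly bonded to the methylene carbon C6 and singly bonded to O7. O7 is linked through the methylene carbon C8 to C4, and C4 is doubly bonded to the terminal carbon C9. In the product `[CH2:8]=[CH:4][CH2:9][CH2:6][C:1](=[O:7])C1CCC1` the same cyclobutyl ring stands on a ketone carbon. Reading one structure against the other, C6-C9 forms and O7-C8 breaks. C1-O7 rises to a double bond, and C6-C1 drops to a single bond. C8-C4 rises to a double bond, and C4-C9 drops to a single bond. The atoms C6, C1, O7, C8, C4 and C9 close a ring of six at the transition state.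

The forecaster reasoned that the barrier would be fixed by this cyclic arrangement. It reasoned that a boat should cost more than the staggered chair, since the two end fragments would lie eclipsed over each other. The forecaster mistakenly thought that the cyclobutyl group would be remote from the forming and breaking bonds, though it stands on C1, which is bonded to both C6 and O7. The forecaster expected this group to bring the barrier down only slightly. The forecaster thought that nothing on the allyl end would speed the shift. A chair value with a boat penalty added should then give the barrier. For the geometry, the forecaster pictured a somewhat dissociative saddle point. The carbon-oxygen bond was expected to be stretched beyond its usual length, while the new carbon-carbon bond should still be long. The forecaster judged that the bond orders would be about evenly exchanged, so it guessed a central transition state.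

The optimised saddle point, with a single imaginary frequency of 452i cm-1, has C6-C9 at 2.38 Å at the transition state, against C6-C9 at 1.54 Å at the product end of the path. On this contact, the blind forecast of 2.26 Å for C6-C9 at the transition state came out 0.12 Å too short, which counts as a hit. The bond to oxygen starts with O7-C8 at 1.42 Å at the reactant end of the path, and the saddle point shows O7-C8 at 1.93 Å at the transition state. The forecast of 1.93 Å for O7-C8 came out exactly right, which counts as a hit. For the electronic side, by bond order is meant the Wiberg bond order in the IAO basis, by charge the IAO charge. In the calculation C6-C9 has made 31% of its change in bond order at the transition state, and O7-C8 has made 56% of its change in bond order. Over the pair, the two forming and breaking bonds have made 43% of their change in bond order on average. As to the place of the saddle point, the blind forecast that the transition state would be central holds: the transition state is central. For the energies, the level is B3LYP-D3(BJ)/def2-SVP in the gas phase and the energies are given in enthalpy, unless something else is named; a barrier is counted from the minimum at the reactant end of the path. The product side lies at a -17.0 kcal/mol reaction energy in enthalpy between the minima at the two ends of the path at B3LYP-D3(BJ)/def2-SVP in the gas phase. The climb to the boat comes out as a barrier in enthalpy above the minimum at the reactant end of the path at B3LYP-D3(BJ)/def2-SVP in the gas phase that comes to 29.0 kcal/mol. The height of that climb: the blind forecast of 32.0 kcal/mol for the barrier in enthalpy above the minimum at the reactant end of the path at B3LYP-D3(BJ)/def2-SVP in the gas phase came out 3.0 kcal/mol too high.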